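Student: People quote "the barrier" for a step like this one, but which number do they mean?

Tutor: Start with the structures: `COC(=O)[c:2]1c(=O)o[cH:3][cH:8][cH:6]1.C[Se][CH:9]=[CH2:7]>>COC(=O)[C@:2]12C(=O)O[C@H:3]([CH:8]=[CH:6]1)[CH2:7][C@@H:9]2[Se]C` In the six-membered pyrone ring, C2 carries the methyl ester group and stands next to the ring carbonyl carbon, while C3 carries a hydrogen and is bonded to the ring oxygen. On the alkene, C9 carries the methylseleno group and C7 is a bare methylene end. The step drawn here, read from left to right, is a Diels-Alder reaction of a 2-pyrone with an alkene. Two bonds form, C2-C9 and C3-C7. C9-C7 drops to a single bond, C2-C6 and C8-C3 drop to single bonds, and C6-C8 rises to a double bond. C2 and C3 are joined in the product by three bridges: the carbonyl and ring oxygen, the C6-C8 unit, and the C9-C7 unit.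

So there is one saddle point between these structures, and three questions about it. How high is it? In which kind of energy is that height quoted? From which starting point is it counted?

For what comes next, barriers are counted from the separated molecules; unless something else is named they are given in electronic energy, in the gas phase, at ωB97M-V/def2-TZVP//B3LYP-D3(BJ)/def2-SVP. The calculation gives an 18.4 kcal/mol barrier in electronic energy above the separated molecules at ωB97M-V/def2-TZVP//B3LYP-D3(BJ)/def2-SVP in the gas phase. That is our reference number, and we can now walk through the kinds of energy one at a time.

Zero-point energy comes next, with a 19.7 kcal/mol barrier in electronic energy with zero-point energy above the separated molecules at ωB97M-V/def2-TZVP//B3LYP-D3(BJ)/def2-SVP in the gas phase. Enthalpy is the following stop, and here we meet a 19.2 kcal/mol barrier in enthalpy above the separated molecules at ωB97M-V/def2-TZVP//B3LYP-D3(BJ)/def2-SVP in the gas phase.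

Now for the quantity that enters a rate constant. The free energy of activation is the difference in Gibbs free energy between the transition state and the reactants, at a chosen temperature and standard state.

For this step the harmonic treatment brings a 32.9 kcal/mol barrier in free energy (harmonic, 1 atm) above the separated molecules at ωB97M-V/def2-TZVP//B3LYP-D3(BJ)/def2-SVP in the gas phase. Read as a shift, going from electronic energy to free energy (harmonic, 1 atm) at B3LYP-D3(BJ)/def2-SVP in the gas phase raises the barrier, counted from the separated molecules, by 14.5 kcal/mol. The treatment of the low modes is the next choice, and it yields a 33.9 kcal/mol barrier in free energy (low modes after Grimme, 1 atm) above the separated molecules at ωB97M-V/def2-TZVP//B3LYP-D3(BJ)/def2-SVP in the gas phase. The standard state is the last choice, and the two treatments then give a 31.0 kcal/mol barrier in free energy (harmonic, 1 M) above the separated molecules at ωB97M-V/def2-TZVP//B3LYP-D3(BJ)/def2-SVP in the gas phase and a 32.0 kcal/mol barrier in free energy (low modes after Grimme, 1 M) above the separated molecules at ωB97M-V/def2-TZVP//B3LYP-D3(BJ)/def2-SVP in the gas phase.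

Every barrier up to here starts from the separated molecules. The two partners also form a complex, and a count can begin there instead. That zero gives a 26.2 kcal/mol barrier in electronic energy above the complex of the two partners at ωB97M-V/def2-TZVP//B3LYP-D3(BJ)/def2-SVP in the gas phase. In free energy the same saddle point shows a 28.5 kcal/mol barrier in free energy (harmonic, 1 atm) above the complex of the two partners at ωB97M-V/def2-TZVP//B3LYP-D3(BJ)/def2-SVP in the gas phase.

How far apart do the two zeros lie? Counted from the complex of the two partners the barrier in electronic energy at B3LYP-D3(BJ)/def2-SVP in the gas phase is 10.0 kcal/mol higher than counted from the separated molecules. Keep basis-set superposition in mind: with a double-zeta basis, partners that sit close use each other's basis functions, so the complex and the saddle point both come out a few kcal/mol too low relative to the separated molecules.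

Last, where does the step lead? The path shows a reaction energy of -16.1 kcal/mol in electronic energy between the minima at the two ends of the path at B3LYP-D3(BJ)/def2-SVP in the gas phase. The step has a reaction energy of -23.3 kcal/mol in electronic energy between the minima at the two ends of the path at ωB97M-V/def2-TZVP//B3LYP-D3(BJ)/def2-SVP in the gas phase.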